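Bonds to track, read off `C1N(C(=O)c2cccc(Br)c2)C[C@H]2[C@@H]1CCC[N:3]2C.[CH3:6][Br:5]>>C1N(C[C@@H]2[C@H]1[N+:3](C)(CCC2)[CH3:6])C(=O)c1cccc(c1)Br.[Br-:5]`: N3-C6 forms and C6-Br5 breaks.

The change drawn is a halide displacement at carbon by a tertiary amine.

The substrate is a fused bicycle, a six-membered ring sharing an edge with a five-membered ring, and its amide and its aryl bromine appear unchanged on the product side. In the product N3 carries two methyl groups and a formal positive charge, and Br5 stands alone as bromide.

One saddle point lies between these two sides, and it has several correct barriers, something I keep forgetting. How high is it? Which kind of energy does a given number belong to? And from which zero is that number counted?

To fix the conventions: counting starts at the separate molecules, in gas-phase electronic energy, except where stated. Both energies and geometries are those of the neural network potential OrbMol v2.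

Begin with the bare quantity: this saddle point carries a barrier that comes to 23.6 kcal/mol above the separated molecules, in electronic energy. The barrier is that of a single initial conformer.

Now go through the kinds of energy as far as this calculation reaches, which means on to free energy with its treatment of low modes. Reminder on low modes after Grimme: each vibration's entropy is placed between that of a harmonic oscillator and that of a free rotor, the softer the vibration the closer to the rotor, while zero-point energy and enthalpy stay harmonic. The barrier from the separate molecules climbs by 13.0 kcal/mol when free energy (1 atm, 298 K, low modes after Grimme) is used instead of electronic energy. The saddle point then carries a barrier that comes to 36.6 kcal/mol above the separate molecules, in free energy.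

Last question, the zero. Two partners give two candidates: the two molecules apart, or the two sitting together in one minimum on the reactant side, a zero of its own. The same saddle point also carries a barrier that comes to 26.3 kcal/mol above the partners' complex, in electronic energy. From the complex of the two partners the electronic barrier is 2.7 kcal/mol higher than from the separate molecules. The final figure for these notes is a barrier that comes to 29.6 kcal/mol above the partners' complex, in free energy. The potential imitates ωB97M-V with def2-TZVPD.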